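`COC(=O)[N-:3][N+:8](C)=[CH2:2].Cl[C:4]#[CH:1]>>COC(=O)[N:3]1[N:8](C)[CH2:2][CH:1]=[C:4]1Cl`

`COC(=O)[N-:3][N+:8](C)=[CH2:2].Br[C:4]#[CH:1]>>COC(=O)[N:3]1[N:8](C)[CH2:2][CH:1]=[C:4]1Br`

Taken from left to right as drawn, the one reaction is a 1,3-dipolar cycloaddition of an azomethine imine to an alkyne and so is the other.

The single change: C4 carries chlorine in the chloro member and bromine in the bromo member. Left-hand side of each reaction: two separate molecules. The azomethine imine is shared by both members: methylene carbon C2 is double-bonded to the positively charged N8, and N8 is bonded to the negatively charged N3, which carries the methyl ester group. The partner is a terminal alkyne, with hydrogen on C1 and the halogen on C4. Right-hand side: one molecule, a five-membered ring with no formal charges. Going round the ring: N3, N8, C2, C1, C4. Two bonds are new, for both members: C2-C1 forms and N3-C4 forms. None of the bonds between labelled atoms is gone. C2-N8 drops to a single bond. C1-C4, a triple bond on the left, is a double bond on the right. Position of the changed group: directly on C4, an atom whose bonds change. On the left, C4 is the alkyne carbon bearing the halogen. On the right, the halogen is still on C4, now a ring carbon bonded to N3.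

Both reaction energies are defined alike: the difference between the separate, relaxed molecules of the two sides, with the left-hand side subtracted; the four numbers rest on the structures optimised in the gas phase; only the medium changes; the reaction energies stay electronic and at B3LYP-D3(BJ)/def2-SVP; two reaction energies within 1.0 kcal/mol of each other are too close to call; otherwise the more negative one is named as the lower.

For the reaction energy in the gas phase the calculation returns -69.6 kcal/mol for the chloro member and -65.0 kcal/mol for the bromo member: a difference of 4.6 kcal/mol, and the chloro member lies lower.

The chloro member's reaction energy in a conductor-like polarizable continuum model of acetonitrile amounts to -64.6 kcal/mol, the bromo member's to -60.4 kcal/mol; the difference comes to 4.2 kcal/mol, and the lower value belongs to the chloro member.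

The bromo member's reaction energy less the chloro member's equals the energy of an exchange on paper, in which the bromo member's reaction runs forwards and the chloro member's backwards.

The chloro member's reaction energy shifts by +5.0 kcal/mol between the gas phase and the conductor-like model of acetonitrile; the bromo member's shifts by +4.6 kcal/mol; that takes the difference from +4.6 kcal/mol to +4.2 kcal/mol: a change of 0.4 kcal/mol.

Within the class (79 counted pairs from 92 reactions), the median sizes are 5.1 kcal/mol for the shift of a reaction energy and 0.7 kcal/mol for the change of a difference; in eight pairs out of ten the change stays at 1.6 kcal/mol or less; of 55 pairs with a lower member in the gas phase, that member is still the lower in the conductor-like model of acetonitrile in 52, the other one in none, and the call is too close in 3; this pair was itself counted.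

For a pair of the class that was not counted, the difference in the gas phase is kept as the estimate in the conductor-like model of acetonitrile, with 1.6 kcal/mol either way covering eight cases out of ten; of the 55 ranked pairs the ranking survives in 52; for a single reaction energy the median shift is 5.1 kcal/mol, two times the difference's 0.7 kcal/mol or more; whether the continuum model is right in itself, these counts do not say.

The rule, applied to this pair, misses by 0.4 kcal/mol, within the 1.6 kcal/mol allowed; and the chloro member keeps the lower reaction energy from the gas phase to the conductor-like model of acetonitrile.

How often such an estimate holds was counted on some computed cases of the class; for further cases it may hold less often.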